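A fused ring, a carbonyl oxygen, a methyl group and a ring hydrogen stand beside the moving bond in each of the molecules compared here: compound P, `O=C(n1c2ccc(OCCC)[cH:7][c:8]2[c:10](-[c:9]2[c:6]([nH][nH][c:1]2[CH3:2])=[O:3])[cH:5]1)C`, and compound Q, `c1c(OC)c[c:17]([c:16]([cH:14]1)-[n:12]1[c:11]2c(n([c:13]1=O)Cc1n(c3ccc(cc3c1)Cl)CCCC#N)cnc[cH:18]2)C`. The step, each time, is the passage of two joined aromatic rings through a common plane. What differs at the moving part is the pair of rings and the atoms of the axis. In compound P, C10-C9 joins a carbon of an indole to a carbon of a five-membered ring with adjacent ring nitrogens. An acetyl group sits on the indole nitrogen and a propoxy group on the benzene ring of the indole, both remote from the axis. In compound Q, N12-C16 joins the nitrogen of a five-membered ring, itself fused to a pyridine, to a carbon of a benzene ring. That benzene ring carries a methoxy group opposite C16, and the other nitrogen of the five-membered ring bears a methylene link to a chloroindole with a cyanopropyl chain. A neural network potential named OrbMol v2 provided both geometries and energies.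

In compound P the indole supplies one pair of neighbours and the five-membered ring the other. Around C10-C9 of compound P, C5 bears a hydrogen, C8 belongs to a fused ring, C6 bears a carbonyl oxygen and C1 bears a methyl group. In the flat form of compound P C8 lines up with C6, and C5 with C1. Rotation carries each pair past one another on its own edge of the axis. The angle between the two ring planes of compound P reads 4° at the top of the barrier, against about 40° in the starting form and about 40° in the final form. At the top of the barrier the torsion C8-C10-C9-C1 of compound P comes to 175°. C10-C9 of compound P goes from 1.46 Å in the starting form to 1.47 Å at the top of the barrier and to 1.46 Å in the final form. The angle C5-C10-C9 of compound P moves from 127° through 125° at the top of the barrier to 126°. Where C8 of compound P passes C6, the nearest approach is H7···O3 at 2.02 Å. H7 belongs to the benzene ring of the indole, and O3 is the carbonyl oxygen. Where C5 of compound P passes C1, the nearest approach is H5···H2 at 2.18 Å. H2 belongs to the methyl group. The zero is the starting form, with gas-phase electronic energy. Rotation about C10-C9 meets a 2.8 kcal/mol barrier for compound P. Each barrier comes from one starting conformer only. The same saddle point counts 1.8 kcal/mol for the reverse step of compound P. The second minimum of compound P sits 1.0 kcal/mol above the first.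

Compound Q presents the same set of neighbours, shared differently between its rings. Of the four atoms beside the axis of compound Q, C11 belongs to a fused ring, C13 bears a carbonyl oxygen, C17 bears a methyl group and C14 bears a hydrogen. Here the fused ring and the carbonyl flank the nitrogen end of the axis, and the methyl group and the hydrogen flank the benzene end. At the top of the barrier C11 of compound Q faces C14 and C13 faces C17. At the top of the barrier the twist about N12-C16 of compound Q comes to 2°; it is about 70° in the starting form and about 65° in the final form. On the edge where C11 of compound Q faces C14, the closest contact at the top of the barrier is H18···H14 at 1.72 Å. H18 sits on the pyridine ring and H14 on the benzene ring. Rotation about N12-C16 reaches a saddle point 22.9 kcal/mol above the start for compound Q. End minus start of compound Q is 0.0 kcal/mol, too little to call one the lower. A single way over the top was located for each molecule, and more may exist. The figures for the pair now stand side by side. From compound P to compound Q the barrier goes up by 20.1 kcal/mol. The comparison sets a carbon-carbon axis between five-membered rings beside a nitrogen-carbon axis between a five-membered ring and a benzene ring. These are different molecules, so a gap in barrier need not come from the axis alone. The groups remote from each axis, the propoxy and acetyl groups in compound P and the chloroindole arm in compound Q, belong to that difference too. The potential approximates ωB97M-V in def2-TZVPD.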